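The ring of atoms in which the bonds change at the transition state of `C=C[C:2]#[N+:7][O-:1].O=[N+]([O-])/[CH:6]=[CH:3]/C(F)(F)F>>C=C[C:2]1=[N:7][O:1][C@@H:3](C(F)(F)F)[C@@H:6]1[N+](=O)[O-]` has five members: C2, N7 and O1 from one partner, C3 and C6 from the other. One partner, `C=C[C:2]#[N+:7][O-:1]`, is a nitrile oxide with a vinyl group on C2. C2 and N7 share a triple bond, N7 carries a formal positive charge, and O1 carries a formal negative charge and is joined to N7 by a single bond. The vinyl double bond stays as drawn on both sides of the arrow. The other partner, `O=[N+]([O-])/[CH:6]=[CH:3]/C(F)(F)F`, is an alkene whose two carbons each hold one hydrogen: C6 bears the nitro group, C3 bears the trifluoromethyl group, and the two groups stand trans across the C6-C3 double bond as drawn. The three-atom unit has C2 and O1 as its ends, and the alkene has C6 and C3 as its ends. Each end of one unit meets an end of the other, so two bonds form: C2-C6 and O1-C3. The drawn product, `C=C[C:2]1=[N:7][O:1][C@@H:3](C(F)(F)F)[C@@H:6]1[N+](=O)[O-]`, fixes which end meets which: O1 goes to the carbon that bears the trifluoromethyl group, and C2 goes to the carbon that bears the nitro group. C2-N7 drops to a double bond, and C6-C3 drops to a single bond. N7-O1 is drawn as a single bond on both sides of the arrow. N7 and O1 carry no formal charge in the product, and the nitro group keeps its own. The product holds a five-membered ring, read around as C2, N7, O1, C3 and C6, with the vinyl group still on C2. C3 now has four neighbours: a hydrogen, the trifluoromethyl group, O1 and C6. C6 also has four: a hydrogen, the nitro group, C2 and C3. Both are stereocentres in the drawn product, each with its configuration specified. No structure was relaxed in a solvent: each number there rests on single points at the gas-phase geometries and is set against the gas phase; energies are electronic, at B3LYP-D3(BJ)/def2-SVP, the barrier counted from the complex of the two partners; 0.5 kcal/mol or less counts as about the same. The calculation gives a barrier of 12.4 kcal/mol in the gas phase. Acetonitrile lowers the barrier by 0.4 kcal/mol in the conductor-like model and lowers it by 0.2 kcal/mol in SMD: both count as about the same as in the gas phase. Toluene lowers the barrier by 0.2 kcal/mol in the conductor-like model and raises it by 0.3 kcal/mol in SMD: both count as about the same as in the gas phase. Between the two solvents in the conductor-like model the barrier differs by 0.2 kcal/mol, which counts as about the same. By charge is meant the IAO charge. The labelled atoms are C2, N7 and O1 of the nitrile oxide and C3 and C6 of the alkene as drawn, and at them C2-C6 and O1-C3 form, C2-N7 drops to a double bond, and C6-C3 drops to a single bond. The labelled atoms bear about as much charge, whatever its sign, at the transition state as at the reactant end of the path. Take 100 steps computed alike whose labelled atoms bear about as much charge, signs aside, at the transition state: acetonitrile in the conductor-like model lowers the barrier in 51 of them, leaves it about the same in 33 and raises it in 16; this step is among the 33 with about the same barrier; in SMD acetonitrile leaves this step's barrier about the same.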